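On `[O:1]=[C:4]=[CH:9][C:2](=[O:10])C(F)(F)F` the trifluoromethyl group sits on C2, the carbon that also carries the carbonyl oxygen O10. C2 is joined through C9, which bears one hydrogen, to the ketene carbon C4, and C4 carries O1. On `[CH:6]#[C:5][Si](C)(C)C` the trimethylsilyl group sits on C5, and C6 at the other end of the triple bond bears one hydrogen. The reaction as drawn is `FC(F)(F)[C:2]([CH:9]=[C:4]=[O:1])=[O:10].C[Si](C)(C)[C:5]#[CH:6]>>C[Si](C)(C)[c:5]1[c:4](=[O:1])[cH:9][c:2](C(F)(F)F)[o:10][cH:6]1`.

The step drawn here, read from left to right, is a [4+2] cycloaddition of an alpha-oxoketene with an alkyne to a 4H-pyran-4-one.

Two bonds form, O10-C6 and C4-C5. Read round the drawn ring of the product, the atoms run O10, C2, C9, C4, C5, C6. The trifluoromethyl group stays on C2, the silyl group stays on C5, and O1 stays on C4. In the drawing, O10-C2 drops to a single bond, C2-C9 rises to a double bond, C9-C4 drops to a single bond and C5-C6 drops from a triple to a double bond.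

The forecaster reasoned that the ketene carbon C4 would be electrophilic and easy to reach. It thought that O10 would be a weak nucleophile, reluctant to give up its carbonyl character. It reasoned that a bond from C4 to C5 would leave developing positive charge on C6 for O10 to capture. The forecaster concluded that C4-C5 would form first and that O10-C6 would trail it in clear sequence. It pictured a path in two stages. It judged that the transition state would be central overall. The forecaster thought the alkyne would be a poor partner, yet it thought the ketene would be very reactive; it judged that the barrier would balance the two.

What does the calculation say to each of these claims? Energies are given in electronic energy at B3LYP-D3(BJ)/def2-SVP in the gas phase, unless something else is named, and a barrier is counted from the complex of the two partners. By bond order is meant the Wiberg bond order in the IAO basis, by charge the IAO charge.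

How long are O10-C6 and C4-C5 at the outset? 3% into the stretch of the path in which the bonds change, the electronic energy at B3LYP-D3(BJ)/def2-SVP in the gas phase stands at 11.5 kcal/mol above the complex of the two partners; O10-C6 is 2.47 Å long (bond order 0.04), C4-C5 is 2.49 Å long (0.09).

Where does the transition state lie? The transition state lies at 34% of the stretch of the path in which the bonds change. The blind forecast that the transition state would be central does not hold: judged by how far the bond changes have come, the transition state is early.

How high is that saddle? The calculation gives a 16.3 kcal/mol barrier in electronic energy above the complex of the two partners at B3LYP-D3(BJ)/def2-SVP in the gas phase. Beside it stands a 21.8 kcal/mol barrier in electronic energy above the complex of the two partners at ωB97M-V/def2-TZVP//B3LYP-D3(BJ)/def2-SVP in the gas phase. The blind forecast of 21.0 kcal/mol for the barrier in electronic energy above the complex of the two partners at B3LYP-D3(BJ)/def2-SVP in the gas phase was 4.7 kcal/mol too high.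

Do the two bonds change together or one after the other? The blind forecast that C4-C5 would change before O10-C6 along the path holds: along the path C4-C5 changes before O10-C6. C4-C5 is half changed at 45% of the stretch of the path in which the bonds change, and O10-C6 is half changed at 65% of that stretch. On the shape of the whole path, the blind forecast that the path would run in two stages does not hold: the path runs in one stage.

How long are O10-C6 and C4-C5 near the close of the stretch? 98% into the stretch of the path in which the bonds change, the electronic energy at B3LYP-D3(BJ)/def2-SVP in the gas phase stands at 28.6 kcal/mol below the complex of the two partners; O10-C6 is 1.48 Å long (bond order 0.98), C4-C5 is 1.50 Å long (1.02).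

The point at 98% of that stretch is not the path's end: its energy stands 24.8 kcal/mol above the minimum at the product end of the path. The step has a -53.4 kcal/mol reaction energy in electronic energy between the minima at the two ends of the path at B3LYP-D3(BJ)/def2-SVP in the gas phase.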